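Anyone who has to make this ring starts with what hangs on each reacting atom: `C=C/[CH:6]=[N+:5](\C)[CH2-:2].CC(C)[C:8]#[CH:9]>>C=C[C@H:6]1[N:5](C)[CH2:2][CH:9]=[C:8]1C(C)C`. In the first partner, `C=C/[CH:6]=[N+:5](/[CH2-:2])C`, C6 carries a vinyl group and a single hydrogen and is drawn double-bonded to N5. N5 carries a methyl group and the formal plus charge. C2, the other neighbour of N5, is a methylene end with the formal minus charge. The second partner, `[CH:9]#[C:8]C(C)C`, is a terminal alkyne: C8 carries an isopropyl group and C9 carries one hydrogen.

As drawn, from left to right, this step is a 1,3-dipolar cycloaddition of an azomethine ylide to an alkyne.

Two bonds form, C6-C8 and C2-C9. The ring that closes runs C6, N5, C2, C9, C8 and back to C6. C6-N5 drops to a single bond. C8-C9 is drawn triple in the alkyne and double in the ring. The product is drawn as `C=C[C@@H:6]1[C:8](C(C)C)=[CH:9][CH2:2][N:5]1C`. On the drawing, the vinyl group on C6 and the isopropyl group on C8 end up on neighbouring ring carbons, while C2 and C9 carry no substituent. The hydrogen on C9 and the two on C2 stay where they are as drawn.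

Two things interest me now: the height of the pass and the place of the atoms along the way. For the numbers that come, here the level is B3LYP-D3(BJ)/def2-SVP in the gas phase, energies are told in electronic energy and a barrier is measured from the complex of the two partners, save where something else is named, and by bond order is meant the Wiberg bond order in the IAO basis, by charge the IAO charge. The path has a single stage.

Where does the transition state lie? The transition state is reached at 24% of the stretch of the path in which the bonds change. Early or late is judged here by the bond orders: on average the two forming bonds have come 19% of their way at the transition state (early under 40%, late over 60%), which makes it early; the place on the way, in per cent of the stretch, is a second measure.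

How high does it stand? The calculation gives a barrier that comes to 4.7 kcal/mol above the complex of the two partners, in electronic energy at B3LYP-D3(BJ)/def2-SVP in the gas phase. Beside it stands a barrier that comes to 5.8 kcal/mol above the complex of the two partners, in electronic energy at ωB97M-V/def2-TZVP//B3LYP-D3(BJ)/def2-SVP in the gas phase.

Now look at C6-C8 and C2-C9. 25% into the stretch of the path in which the bonds change, the electronic energy at B3LYP-D3(BJ)/def2-SVP in the gas phase stands at 4.6 kcal/mol above the complex of the two partners; C6-C8 is 2.61 Å long (bond order 0.17), C2-C9 is 2.33 Å long (0.27).

The same two bonds, C6-C8 and C2-C9, are next. 76% into that stretch the energy stands at -32.7 kcal/mol; C6-C8 is 2.01 Å long (bond order 0.71), C2-C9 is 1.60 Å long (0.94).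

The point at 76% of that stretch is not the path's end: its energy stands 35.6 kcal/mol above the minimum at the product end of the path. For the whole step the calculation arrives at a reaction energy that comes to -68.3 kcal/mol between the minima at the two ends of the path, in electronic energy at B3LYP-D3(BJ)/def2-SVP in the gas phase.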